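The reactant end of the path holds two partners, and the reaction as drawn links them: `C/[N+:8]([O-:3])=[CH:9]/c1cccs1.N#C/[CH:2]=[CH:4]/C#N>>C[N:8]1[O:3][C@@H:4](C#N)[C@H:2](C#N)[C@@H:9]1c1cccs1`. The step drawn here, read from left to right, is a 1,3-dipolar cycloaddition of a nitrone to an alkene.

In the partner on the left, N8 bears a methyl group and a formal positive charge. It is bonded to O3, which bears a formal negative charge, and it is double-bonded to C9. C9 carries one hydrogen and a five-membered ring that contains a sulfur atom. In the partner on the right, C2 and C4 are joined by a double bond, and each of them carries one hydrogen and a cyano group.

Three atoms of the left partner, N8, O3 and C9, and two of the right partner, C2 and C4, are the reacting atoms. Two bonds form across the partners: C9-C2 and O3-C4. C9-N8 drops to a single bond, and so does C2-C4. The product as drawn carries a second five-membered ring. That ring runs through N8, O3, C4, C2 and C9. N8 keeps its methyl group, C9 keeps the sulfur-containing ring, and C2 and C4 keep their cyano groups.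

Reading the path takes two conventions. For the energies, what follows is electronic energy at B3LYP-D3(BJ)/def2-SVP in the gas phase, with each barrier counted from the complex of the two partners, wherever nothing else is named. For the changing bonds, bond orders are Wiberg bond orders in the IAO basis.

Four atoms carry the story from here: C9 and C2, O3 and C4. Where along the path does the transition state lie? The transition state is reached at 60% of the stretch of the path in which the bonds change. The pair to read there is C9 and C2, beside the pair O3 and C4. 60% into the stretch of the path in which the bonds change, the electronic energy at B3LYP-D3(BJ)/def2-SVP in the gas phase stands at 19.1 kcal/mol above the complex of the two partners; C9-C2 is 2.17 Å long (bond order 0.40), O3-C4 is 1.85 Å long (0.52).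

How high is the barrier that the two partners face from their complex? The climb comes out as a barrier of 19.1 kcal/mol at B3LYP-D3(BJ)/def2-SVP in the gas phase, in electronic energy, above the complex of the two partners. Beside it stands a barrier of 18.3 kcal/mol at ωB97M-V/def2-TZVP//B3LYP-D3(BJ)/def2-SVP in the gas phase, in electronic energy, above the complex of the two partners.

How far have the bond changes come at the transition state? Judged by how far the bond changes have come at the transition state, 49% on average (under 40% early, over 60% late), the transition state is central; the per cent of the stretch says where it lies on the way, which is another measure. The path runs in one stage.

The path goes on from the transition state, and the labels to keep in view stay the same. What lengths and bond orders do C9-C2 and O3-C4 show beyond the transition state? 96% into the stretch of the path in which the bonds change, the electronic energy at B3LYP-D3(BJ)/def2-SVP in the gas phase stands at 3.7 kcal/mol above the complex of the two partners; C9-C2 is 1.73 Å long (bond order 0.82), O3-C4 is 1.49 Å long (0.89). The point at 96% of that stretch is not the path's end: its energy stands 5.6 kcal/mol above the minimum at the product end of the path. The calculation gives a reaction energy of -1.9 kcal/mol at B3LYP-D3(BJ)/def2-SVP in the gas phase, in electronic energy, between the minima at the two ends of the path. With the geometries unchanged, a better level, ωB97M-V/def2-TZVP, gives this step a reaction energy of -13.5 kcal/mol.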